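Question: from the structures alone, how high is the barrier for opening the three-membered ring of `CC(=O)C(C)(N)[N:3]1[CH2:5][CH:9]1C` to `C=[N+]([CH-]C)[C@@](C)(N)C(C)=O`, how long is the breaking bond at the saddle point, and where between the two sides does that saddle point stand?

The forecaster could see the drawn structures, the list of bonds that change, and the level and medium of the calculation. It saw no energy, no length and no bond order. In the reactant N3, C5 and C9 make up a ring of three atoms. C5 is a methylene carbon, C9 bears one methyl group, and N3 is bonded to a quaternary carbon that holds a methyl group, an amino group and an acetyl group. Between reactant and product C9-C5 breaks. In the product as drawn, N3 has a formal positive charge and a double bond to C5, and C9 has a formal negative charge. The whole change is `CC(=O)C(C)(N)[N:3]1[CH2:5][CH:9]1C>>CC(=O)[C@](C)(N)[N+:3](=[CH2:5])[CH-:9]C`.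

The forecaster reasoned that the cost would depend on how well the charge-separated product is stabilised. It thought that this stabilisation would be poor, since it judged that a lone methyl group on C9 could not spread negative charge and that neither ring carbon carries a group that could accept it. The forecaster argued that the substituent on N3 should give the new charges no direct help. It expected that opening the small ring would pay back too small a share of the cost, so that the product should lie above the reactant. The forecaster concluded that the barrier should be high, that the breaking bond should be strongly stretched at the saddle point, and that the transition state should be late.

Now the calculation, geometry before energy. At the saddle point the calculation gives C9-C5 measuring 2.08 Å at the transition state. For the electronic picture, bond orders are Wiberg bond orders in the IAO basis and charges are IAO charges, at B3LYP-D3(BJ)/def2-SVP on the data set's geometries. The calculation gives a C9-C5 bond order of 0.64 at the transition state, beside a C9-N3 bond order of 1.21 and a C5-N3 bond order of 1.20. On the breaking bond: C9-C5 has made 58% of its change in bond order. The charges that the calculation gives on the two ring carbons are -0.07 e on C9 and -0.30 e on C5.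

For the energies, what follows is electronic energy at B3LYP-D3/TZVP in the gas phase wherever nothing else is named, with each barrier counted from the reactant as the data set optimised it on its own. The energies are the RGD1 data set's own, at B3LYP-D3/TZVP; the set assigned the saddle point to this reaction with a trained classifier and reports no path followed from it at a DFT level; bond orders and charges are ours, at B3LYP-D3(BJ)/def2-SVP on the data set's geometries. The calculation gives a 46.8 kcal/mol barrier in electronic energy at B3LYP-D3/TZVP in the gas phase (above the reactant as the data set optimised it on its own). For the two sides it gives a reaction energy in electronic energy at B3LYP-D3/TZVP in the gas phase (between the molecules of the two sides, each as the data set optimised it on its own) that comes to 24.0 kcal/mol. For the way back it gives a reverse barrier of 22.8 kcal/mol in electronic energy at B3LYP-D3/TZVP in the gas phase (above the product as the data set optimised it on its own).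

The verdicts come item by item. On the barrier: the blind forecast of 39.0 kcal/mol for the barrier in electronic energy at B3LYP-D3/TZVP in the gas phase (above the reactant as the data set optimised it on its own) was 7.8 kcal/mol too low. On the breaking bond: the blind forecast of 2.12 Å for C9-C5 at the transition state was 0.04 Å too long, which counts as a hit. On the position of the saddle point: the blind forecast that the transition state would be late does not hold: this is a central transition state.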